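`CC(=O)[C:5]#[N+:2][N-:9]C.C[C:7](C)=[CH2:4]`

C5 carries an acetyl group and is triply bonded to N2, which has the formal plus charge. Next along the chain stands N9, with the formal minus charge and one methyl group. That partner is `CC(=O)[C:5]#[N+:2][N-:9]C`. In the other partner, `C[C:7](C)=[CH2:4]`, C7 carries two methyl groups and no hydrogen, while C4, at the other end of the double bond, is a methylene end with two hydrogens. The two carbons of the alkene differ in what sits on them, and the two ends of the chain differ as well: a carbon with a carbonyl group next to it at one end, a nitrogen with a methyl group at the other.

The whole change as drawn is `CC(=O)[C:5]#[N+:2][N-:9]C.C[C:7](C)=[CH2:4]>>CC(=O)[C:5]1=[N:2][N:9](C)[CH2:4][C:7]1(C)C`. Two bonds form, C5-C7 and N9-C4: the carbon with the acetyl group meets the carbon with the two methyl groups, and the nitrogen with the methyl group meets the methylene end. The result is `CC(=O)[C:5]1=[N:2][N:9](C)[CH2:4][C:7]1(C)C`, with a ring of five atoms: C5, N2, N9, C4 and C7. In that ring C5-N2 is drawn as a double bond and C7-C4 as a single bond. The acetyl group stays on C5, outside the ring, the methyl group stays on N9, and the two methyl groups stay on C7. N2 carries no substituent and stands between C5 and N9.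

The step drawn here, read from left to right, is a 1,3-dipolar cycloaddition of a nitrile imine to an alkene.

Unless something else is named, barriers are counted from the complex of the two partners and given in electronic energy, in the gas phase, at B3LYP-D3(BJ)/def2-SVP. Also, by bond order is meant the Wiberg bond order in the IAO basis, by charge the IAO charge.

What are the distances at C5-C7 and N9-C4 on the climb? In the calculation, the point at 26% of the stretch of the path in which the bonds change has an electronic energy at B3LYP-D3(BJ)/def2-SVP in the gas phase of 11.4 kcal/mol above the complex of the two partners, with 2.38 Å for C5-C7 (bond order 0.20), 2.49 Å for N9-C4 (0.16).

How high does the path go? The top comes out as a barrier of 11.5 kcal/mol above the complex of the two partners, in electronic energy at B3LYP-D3(BJ)/def2-SVP in the gas phase, with a barrier of 14.6 kcal/mol above the complex of the two partners, in electronic energy at ωB97M-V/def2-TZVP//B3LYP-D3(BJ)/def2-SVP in the gas phase beside it.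

Where on the path does the transition state lie? 29% of the stretch of the path in which the bonds change lies before the transition state. Judged by how far the bond changes have come at the transition state, 22% on average (under 40% early, over 60% late), the transition state is early; the per cent of the stretch says where it lies on the way, which is another measure. Along the path the bonds change in one stage.

What do C5-C7 and N9-C4 look like on the other side of the transition state? The point at 98% of the stretch of the path in which the bonds change has an electronic energy at B3LYP-D3(BJ)/def2-SVP in the gas phase of 41.7 kcal/mol below the complex of the two partners, with 1.58 Å for C5-C7 (bond order 0.94), 1.69 Å for N9-C4 (0.88).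

The path goes on beyond the point at 98% of that stretch: the energy there is still 19.2 kcal/mol above the minimum at the product end of the path. The calculation gives a reaction energy that comes to -60.9 kcal/mol between the minima at the two ends of the path, in electronic energy at B3LYP-D3(BJ)/def2-SVP in the gas phase.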